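`C#C[N+:1](C)([O-:6])[CH3:3]`

Start with the groups on the reacting atoms. N1 in the reactant bears four substituents: an ethynyl group, a methyl group, the methyl carbon C3 and the oxygen O6. It carries a formal plus charge and O6 a formal minus charge. The molecule as a whole is a neutral tertiary amine oxide. The reaction as drawn: `C#C[N+:1](C)([O-:6])[CH3:3]>>C#C[N:1](C)[O:6][CH3:3]`.

The steps of one class all share one pattern of changing bonds between the same elements; in this step a carbon-oxygen bond forms and a carbon-nitrogen bond breaks; the members are steps that start from one molecule, taken from a public data set and computed anew. The sorting looks at the changing bonds and at which of them share an atom, at nothing beyond in the molecule; the members hold up to 10 non-hydrogen atoms.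

The three atoms to watch are C3, N1 and O6, with N1 and O6 directly bonded in the reactant. C3 has three hydrogens, and its only bond to a non-hydrogen atom there is C3-N1. O6 is terminal, with N1 as its one neighbour. C3-N1 breaks and C3-O6 forms, both at that one methyl carbon, and the oxygen that receives it is the atom next to the nitrogen that gives it up. What is new in the product is C3-O6: O6 now bears C3 as well as N1, a methoxy group on nitrogen, and N1 is an amine nitrogen with three substituents. Both atoms are formally uncharged in the product.

Both barriers count from the minimum at the reactant end of the path, at B3LYP-D3(BJ)/def2-SVP in the gas phase, with geometries and harmonic frequencies of that level; in this class one molecule passes through the saddle point. To the electronic barrier is added the change in zero-point energy, the energy that a molecule's vibrations keep even at absolute zero. This step has an electronic barrier of 48.7 kcal/mol; with zero-point energy it stands at 46.5 kcal/mol: a correction of -2.2 kcal/mol. 137 of this class's steps give a median correction of -2.1 kcal/mol; their middle four fifths span -2.7 kcal/mol to -0.9 kcal/mol; the step told here lies inside that range. To estimate a further step of this class, take 2.1 kcal/mol off its electronic barrier and expect to be within 1.2 kcal/mol, as for at least four in five counted steps. Here: 46.6 kcal/mol with the median correction, 46.5 kcal/mol by the calculation: 0.1 kcal/mol apart, inside the margin.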